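Where along its path does the saddle point of this step lie, how does that position go with the reaction energy, and does this step go with its class?

At the reactant end of the path, before any bond has started to change, the molecule is `[N-]=[N+]=Nc1ncc(-c2cccc(C(F)(F)F)c2)cn1`, and the whole step as drawn, with labels on the reacting atoms, is `FC(F)(F)c1cccc(-c2cn[c:1]([N:4]=[N+:9]=[N-:6])[n:7]c2)c1>>FC(F)(F)c1cccc(-c2cn[c:1]3[n:4][n:9][n:6][n:7]3c2)c1`. As drawn, from left to right, this step is an azide-tetrazole ring closure.

One molecule goes in and one molecule comes out, and the two are drawn with the same atoms. The reactant holds two six-membered rings joined by a single bond: a pyrimidine ring and a benzene ring. The benzene ring carries a trifluoromethyl group, meta to that link. The link itself starts at the pyrimidine carbon across the ring from C1, so the aryl group sits on the opposite side of the ring from the reacting carbon.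

C1 stands between two ring nitrogens, N7 and an unlabelled one, and it bears the azide group. That group is a chain of three nitrogens: N4 is bonded to C1, N9 in the middle carries the formal positive charge, and N6 at the end carries the formal negative charge. N7 bears no substituent; its two neighbours as drawn are C1 and a ring carbon that carries hydrogen. The chain end N6 and the ring nitrogen N7 are therefore the two atoms that the step has to join, and they are linked in the reactant through N9, N4 and C1.

The product is drawn with no formal charges. It holds a five-membered ring of one carbon and four nitrogens, fused to the pyrimidine ring, and the benzene ring with its trifluoromethyl group stays as it was. One bond forms: N7-N6 is the new bond, and it closes the ring. No bond breaks as drawn. C1-N4, a single bond in the reactant, gains double-bond character. N9-N6, a bond of the open chain in the reactant, is a bond of the new ring in the product. Read around that new ring, the atoms run C1, N4, N9, N6, N7 and back to C1, and C1 and N7 are the two atoms it shares with the pyrimidine ring.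

Counted from the minimum at the reactant end of the path, the energies are electronic, at B3LYP-D3(BJ)/def2-SVP in the gas phase; how far a bond has come is measured by the share made of its change in Wiberg bond order from end to end of the path. This step's barrier is 25.1 kcal/mol and its reaction energy +6.8 kcal/mol. At the saddle point N7-N6 measures 1.93 Å (bond order 0.48). 39%: so far the forming bond has come at the saddle point; over 382 steps of the class, computed alike, the median is 36%, and the middle eight tenths run from 23% to 39%: this step lies at the upper edge of that span. Cut in two at their median reaction energy, +0.9 kcal/mol, these steps part so: the half with the lower reaction energies has its saddle points at a median of 25%, the other half at 38%: in this class the bonds have come less far at the saddle points of the steps with the lower reaction energies; this step is of the half with the higher reaction energies. Taken class by class, 87 classes computed alike: the classes' saddle points lie at a median of 27% in the third with the most downhill median reaction energies (-107.9 kcal/mol to -31.5 kcal/mol), 39% in the middle third, 51% in the third at the uphill end (-9.5 kcal/mol to +39.7 kcal/mol); this step's class, at +0.9 kcal/mol, belongs to the last third; for related steps textbooks know this direction, the more downhill the earlier the saddle point, as the Hammond postulate. At the more reliable ωB97M-V/def2-TZVP the median reaction energy for this step's class would be about -5 kcal/mol in place of +0.9 kcal/mol, so over half of the steps counted for it are downhill, not uphill.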